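Trust only the drawing to begin with. In `COC/[CH:2]=[S+:4]/[O-:6]`, C2 carries one hydrogen and a methylene that bears a methoxy group. C2 is double-bonded to S4, and S4 in turn is bonded to O6; as drawn, S4 has a formal plus charge and O6 a formal minus charge. In `COC(=O)C[C:9]#[CH:7]`, C7 is the terminal alkyne carbon and carries one hydrogen, while its neighbour C9 carries a methylene that leads on to a methyl ester group.

The step as drawn is `COC/[CH:2]=[S+:4]/[O-:6].COC(=O)C[C:9]#[CH:7]>>COC[C@H:2]1[S:4][O:6][C:9](CC(=O)OC)=[CH:7]1`. As drawn, from left to right, this step is a 1,3-dipolar cycloaddition of a sulfine (a thiocarbonyl oxide) to an alkyne. This sulfine has two forms, and this step starts from the one with the larger group on carbon across from the oxygen; its barrier and reaction energy count from that form alone.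

What does the drawing settle? The product holds a five-membered ring. Two bonds form, C2-C7 and O6-C9, so the methoxy-bearing side of the sulfine is tied to the terminal alkyne carbon, and the oxygen to the carbon with the ester side chain. C2-S4 drops to a single bond. C7-C9, drawn triple in the alkyne, is drawn double in the ring. The drawing tells us nothing about energies, about the sequence of events or about where the transition state lies, and none of that may be taken on trust.

The terms need fixing ahead of any number. The setting, unless another is named: electronic energy, B3LYP-D3(BJ)/def2-SVP, the gas phase, with a barrier measured from the complex of the two partners. By bond order is meant the Wiberg bond order in the IAO basis.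

How far apart do C2 and C7 stand on the way up, and O6 and C9? At 25% of the stretch of the path in which the bonds change, the electronic energy at B3LYP-D3(BJ)/def2-SVP in the gas phase is 18.1 kcal/mol above the complex of the two partners, with C2-C7 at 2.26 Å (bond order 0.23), O6-C9 at 2.40 Å (0.14).

Where, then, does the transition state lie? The transition state is reached at 35% of the stretch of the path in which the bonds change.

And how high is it? The calculation gives a barrier of 19.7 kcal/mol in electronic energy above the complex of the two partners at B3LYP-D3(BJ)/def2-SVP in the gas phase. Beside it stands a barrier of 27.1 kcal/mol in electronic energy above the complex of the two partners at ωB97M-V/def2-TZVP//B3LYP-D3(BJ)/def2-SVP in the gas phase.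

How far have the bond changes come at that saddle point? Judged by how far the bond changes have come at the transition state, 30% on average (under 40% early, over 60% late), the transition state is early; the per cent of the stretch says where it lies on the way, which is another measure.

Which of the two new bonds has come further there, C2-C7 or O6-C9? At the transition state, C2-C7 is further along than O6-C9.

Does that single snapshot speak for the whole path, or do the two bonds change together? Along the path C2-C7 changes before O6-C9.

Where exactly does each bond pass the midpoint of its change? C2-C7 reaches half of its change at 42% of the stretch of the path in which the bonds change, and O6-C9 reaches half of its change at 58% of that stretch. Along the path the bonds change in one stage.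

How do C2-C7 and O6-C9 stand on the other side of the transition state? At 74% of the stretch of the path in which the bonds change, the electronic energy at B3LYP-D3(BJ)/def2-SVP in the gas phase is 10.2 kcal/mol below the complex of the two partners, with C2-C7 at 1.66 Å (bond order 0.92), O6-C9 at 1.82 Å (0.73).

The path goes on beyond the point at 74% of that stretch: the energy there is still 46.1 kcal/mol above the minimum at the product end of the path. The whole step has a -56.3 kcal/mol reaction energy in electronic energy between the minima at the two ends of the path at B3LYP-D3(BJ)/def2-SVP in the gas phase. Oxidised sulfur needs a larger basis than def2-SVP. On the same geometries the more reliable ωB97M-V/def2-TZVP gives this step a reaction energy of -46.9 kcal/mol.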